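`COC(=O)[N-:6][N+:5](C)=[CH2:2].CC[C:9]#[CH:3]`

The bonds C2-C9 and N6-C3 have to be made in `COC(=O)[N-:6][N+:5](C)=[CH2:2].CC[C:9]#[CH:3]>>CC[C:9]1=[CH:3][N:6](C(=O)OC)[N:5](C)[CH2:2]1`. C2-N5 drops to a single bond, and C9-C3 drops to a double bond. In the three-atom unit, N5 stands between the methylene carbon C2 and the formally negative N6. N5 also bears a methyl group, and N6 bears the methoxycarbonyl group. On the alkyne, C9 carries the ethyl group and C3 a hydrogen. Five atoms, two of them nitrogen, make up the ring of the product.

As drawn, from left to right, this step is a 1,3-dipolar cycloaddition of an azomethine imine to an alkyne.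

The saddle point and the minima on both sides were optimised at B3LYP-D3(BJ)/def2-SVP, and every other level named below is a single point on those structures. How high is the barrier of this step, how large is the reaction energy, and how far do these numbers differ from level to level? The setting, unless another is named: electronic energy, B3LYP-D3(BJ)/def2-SVP, the gas phase, with a barrier measured from the separated molecules.

The reference is the geometry's own level, where the step has a 3.2 kcal/mol barrier above the separated molecules, in electronic energy at B3LYP-D3(BJ)/def2-SVP in the gas phase. The overall change comes to a reaction energy of -67.8 kcal/mol between the separate, relaxed molecules of the two sides, in electronic energy at B3LYP-D3(BJ)/def2-SVP in the gas phase.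

The first single point assigns the saddle point a 10.1 kcal/mol barrier above the separated molecules, in electronic energy at B3LYP/6-31G(d)//B3LYP-D3(BJ)/def2-SVP in the gas phase. For the overall change, the entry is a reaction energy of -60.5 kcal/mol between the separate, relaxed molecules of the two sides, in electronic energy at B3LYP/6-31G(d)//B3LYP-D3(BJ)/def2-SVP in the gas phase. Set against B3LYP-D3(BJ)/def2-SVP, B3LYP/6-31G(d)//B3LYP-D3(BJ)/def2-SVP raises the barrier, counted from the separated molecules, by 6.9 kcal/mol; both barriers are in electronic energy in the gas phase.

The second single point yields a 3.2 kcal/mol barrier above the separated molecules, in electronic energy at B3LYP-D3(BJ)/6-31G(d)//B3LYP-D3(BJ)/def2-SVP in the gas phase. Its partner for the overall change is a reaction energy of -67.3 kcal/mol between the separate, relaxed molecules of the two sides, in electronic energy at B3LYP-D3(BJ)/6-31G(d)//B3LYP-D3(BJ)/def2-SVP in the gas phase. Set against B3LYP-D3(BJ)/def2-SVP, B3LYP-D3(BJ)/6-31G(d)//B3LYP-D3(BJ)/def2-SVP moves the barrier, counted from the separated molecules, by 0.0 kcal/mol: the two values count as about the same; both barriers are in electronic energy in the gas phase.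

The third single point changes the basis set and yields a 7.5 kcal/mol barrier above the separated molecules, in electronic energy at B3LYP-D3(BJ)/def2-TZVP//B3LYP-D3(BJ)/def2-SVP in the gas phase. The overall change stands at a reaction energy of -58.8 kcal/mol between the separate, relaxed molecules of the two sides, in electronic energy at B3LYP-D3(BJ)/def2-TZVP//B3LYP-D3(BJ)/def2-SVP in the gas phase. Set against B3LYP-D3(BJ)/def2-SVP, B3LYP-D3(BJ)/def2-TZVP//B3LYP-D3(BJ)/def2-SVP raises the barrier, counted from the separated molecules, by 4.3 kcal/mol; both barriers are in electronic energy in the gas phase.

Another functional comes next, with a 9.5 kcal/mol barrier above the separated molecules, in electronic energy at M06-2X/def2-TZVP//B3LYP-D3(BJ)/def2-SVP in the gas phase. The overall change there is a reaction energy of -62.8 kcal/mol between the separate, relaxed molecules of the two sides, in electronic energy at M06-2X/def2-TZVP//B3LYP-D3(BJ)/def2-SVP in the gas phase. Set against B3LYP-D3(BJ)/def2-SVP, M06-2X/def2-TZVP//B3LYP-D3(BJ)/def2-SVP raises the barrier, counted from the separated molecules, by 6.3 kcal/mol; both barriers are in electronic energy in the gas phase.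

The final single point gives an 8.1 kcal/mol barrier above the separated molecules, in electronic energy at ωB97X-D/6-311+G(d,p)//B3LYP-D3(BJ)/def2-SVP in the gas phase. Alongside it stands a reaction energy of -67.3 kcal/mol between the separate, relaxed molecules of the two sides, in electronic energy at ωB97X-D/6-311+G(d,p)//B3LYP-D3(BJ)/def2-SVP in the gas phase. Set against B3LYP-D3(BJ)/def2-SVP, ωB97X-D/6-311+G(d,p)//B3LYP-D3(BJ)/def2-SVP raises the barrier, counted from the separated molecules, by 4.9 kcal/mol; both barriers are in electronic energy in the gas phase.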